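`Cc1cn[c:2]([O:3]/[CH:8]=[N:9]/C)nc1`

Two bonds to keep track of, C2-N9 to make and C2-O3 to break, in this drawing: `Cc1cn[c:2]([O:3]/[CH:8]=[N:9]/C)nc1>>Cc1cn[c:2]([N:9](C)[CH:8]=[O:3])nc1`. The step drawn here, read from left to right, is a Chapman rearrangement.

Left side, for my own reference: the molecule is built on a six-membered pyrimidine ring with two ring nitrogens. C2 is the ring carbon between those nitrogens, and a methyl group stands on the ring carbon opposite it. Here C2 carries O3, an oxygen with two single bonds, which links the ring to C8. C8 has one hydrogen and a double bond to N9. N9 bears a methyl group and no hydrogen, and this whole side chain makes the molecule an imidate.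

Right side: the molecule is a formamide. C2 carries N9, whose three neighbours are C2, C8 and its methyl carbon. O3 is bound to C8 alone. O3-C8 rises to a double bond, and C8-N9 drops to a single bond, so C8 is a formyl carbon. Neither side has a formal charge. Ring carbon C2 has an oxygen neighbour on the left and a nitrogen neighbour on the right, and the chain of O3, C8 and N9 is attached through its opposite end.

The comparison is of electronic energies in the gas phase; each reaction energy is taken between the reactant and the product, each at its lowest located minimum; both levels are run on one set of geometries, from B3LYP-D3(BJ)/def2-SVP. At M06-2X/def2-TZVP this step's reaction energy is -23.8 kcal/mol; at ωB97M-V/def2-TZVP it is -23.7 kcal/mol; the shift is +0.1 kcal/mol. Within the class, over 151 counted steps, the same change of level shifts the reaction energy by -1.2 kcal/mol in the median, by -1.7 kcal/mol to -0.7 kcal/mol in eight of ten; among those counted, this step lies over that span. On a further step of the class, the reaction energy at ωB97M-V/def2-TZVP is estimated as the one at M06-2X/def2-TZVP less 1.2 kcal/mol; the margin is 0.5 kcal/mol, that span's farthest reach from its median; the margin tells how well the one level can stand in for the other in this class, not how accurate either is. Worked on this step, -23.8 kcal/mol less 1.2 kcal/mol makes -25.0 kcal/mol; at ωB97M-V/def2-TZVP the calculation gives -23.7 kcal/mol, 1.3 kcal/mol away, outside the margin.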